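Cycloaddition notes, two rival paths from one pair of molecules. Start with what is drawn. `CO/[CH:7]=[CH:4]/[CH:5]=[CH2:9]` is a diene with a methoxy group on C7, a terminal carbon of the chain C7, C4, C5, C9. C4 and C5 carry hydrogen alone, and C9 at the other end is a bare methylene end. `N#C/[CH:8]=[CH:3]/C#N` is an alkene whose two carbons, C8 and C3, each bear one cyano group, and the two cyano groups are drawn trans across the C8-C3 double bond.

Now the bonds. C9 joins C8, C7 joins C3, and a ring of six atoms closes through C7, C4, C5, C9, C8 and C3. C9-C8 and C7-C3 are the new bonds. C5-C4 rises to a double bond. C9-C5 drops to a single bond, C4-C7 drops to a single bond and C8-C3 drops to a single bond. Both paths change this same set of bonds, starting from the same two separated molecules. The fork lies in the name of the product: path 1 ends at `CO[C@@H:7]1[CH:4]=[CH:5][CH2:9][C@H:8](C#N)[C@H:3]1C#N` and path 2 ends at `CO[C@H:7]1[CH:4]=[CH:5][CH2:9][C@H:8](C#N)[C@H:3]1C#N`. Read the two strings side by side and the one change is the stereo mark at the methoxy carbon C7.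

Here is what one would expect from the structures alone. The forecaster reasoned that the methoxy group would make C9 the most nucleophilic carbon. It reasoned that the two cyano groups would make C8 and C3 comparably electrophilic. The forecaster expected that C9-C8 would be the shorter, more developed bond and that C7-C3 would be the longer one. The forecaster pictured path 1 with the cyano group on C8 tucked beneath C4 and C5. That group should stabilise path 1 through its reach to those carbons and its place near the developing charge. On path 2 the cyano group on C3 would take that place and should gain less from it. The forecaster also thought that this group would lie near the oxygen end. The forecaster expected that path 1 would have the lower barrier.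

Unless something else is named, an energy here is an electronic energy at ωB97M-V/def2-TZVP on geometries from B3LYP-D3(BJ)/def2-SVP in the gas phase, and a barrier is counted from the separated molecules. The blind forecast that path 1 would have the lower barrier does not hold: the barrier in electronic energy above the separated molecules at ωB97M-V/def2-TZVP//B3LYP-D3(BJ)/def2-SVP in the gas phase on path 2, 14.4 kcal/mol, and that on path 1, 14.0 kcal/mol, are about the same. In the calculation, the barrier in electronic energy above the separated molecules at ωB97M-V/def2-TZVP//B3LYP-D3(BJ)/def2-SVP in the gas phase of path 1 and that of path 2 lie 0.4 kcal/mol apart, which counts as about the same. Path 1 and path 2 lie too close to name a winner.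

Next, the structures behind those barriers: how far have the two new bonds come at each saddle point? Take path 1 first. The optimised structure has 2.06 Å for C9-C8 and 2.52 Å for C7-C3 at the transition state of path 1. On the other branch, the optimised structure has 2.09 Å for C9-C8 and 2.37 Å for C7-C3 at the transition state of path 2.

Bond orders are Wiberg bond orders in the IAO basis, at B3LYP-D3(BJ)/def2-SVP. On progress, C9-C8 is further along than C7-C3 at the transition state of path 1. The same question for the other branch: at the transition state of path 2, C9-C8 is further along than C7-C3. The transition state is early in both paths. Set side by side, the two paths are about the same in the share of its change in bond order that C9-C8 has made and the share of its change in bond order that C7-C3 has made, all at the transition state. What differs at the saddle point is the length of the bond at the methoxy carbon: C7-C3 at the transition state of path 2, 2.37 Å, is shorter than that bond at the transition state of path 1, 2.52 Å.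

Now the product side, with the two stereo marks at C7 in mind. The reaction energy in electronic energy between the separate, relaxed molecules of the two sides at ωB97M-V/def2-TZVP//B3LYP-D3(BJ)/def2-SVP in the gas phase on path 2, -43.3 kcal/mol, is lower than that on path 1, -42.2 kcal/mol.

One pair of barriers remains, from the method that supplied the geometries. The barrier in electronic energy above the separated molecules at B3LYP-D3(BJ)/def2-SVP in the gas phase on path 2, 8.4 kcal/mol, and that on path 1, 7.8 kcal/mol, are about the same.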